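How close did a forecast made from the bare structures come to the calculation on this reaction?

Begin with what the forecaster could see, and what it could not. It had the two structures, the bonds that change, the level, the medium and the questions to answer. It had no length, no bond order, no charge and no energy from the calculation. You can stand where it stood, so look at the step as drawn: `COC/[CH:6]=[CH:1]/[CH:4]=[CH2:3].FC(F)[CH:9]=[O:2]>>COC[C@H:6]1[CH:1]=[CH:4][CH2:3][O:2][C@@H:9]1C(F)F`

The step drawn here, read from left to right, is a hetero-Diels-Alder reaction of a diene with a heterodienophile. Partner A is `[CH2:3]=[CH:4]/[CH:1]=[CH:6]/COC`, which bears C1, C3, C4 and C6, and partner B is `[O:2]=[CH:9]C(F)F`, which bears O2 and C9.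

Read the atoms before anything else. C9 is the aldehyde carbon and O2 is its oxygen, and the chain of the diene runs C6, C1, C4, C3. C6 carries the methoxymethyl group, and C9 carries the difluoromethyl group. Two bonds form, C6-C9 and C3-O2. Count round from C6 through C1, C4, C3 and O2 to C9, and you have a ring of six atoms in the product. Along the way C1-C4 rises to a double bond, while C6-C1, C4-C3 and C9-O2 each drop to a single bond.

Now follow the forecaster's thinking. The forecaster reasoned that the difluoromethyl group would draw electron density from the carbonyl and lower its empty orbital. It judged that C9 would be the most electrophilic centre. The forecaster expected C6-C9 to be the shorter of the two new bonds at the transition state. It reasoned that C3-O2 would be the longer one, because oxygen would be a poorer partner at that stage. For the barrier, the forecaster thought that a carbonyl group with no catalyst would make a harder climb than an all-carbon system. It reasoned that the fluorinated aldehyde would bring that climb back down. The forecaster inferred from the stable product ring that the transition state would sit centrally.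

Let us go through the calculation in the order a chemist would: geometry, then the bonds, then charge, then energy. The path runs in one stage. Take the carbon-carbon bond, where the optimised structure has C6-C9 measuring 2.12 Å at the transition state. The forecast of 2.10 Å for C6-C9 is 0.02 Å shorter than the calculated value and counts as a hit. On the carbon-oxygen side, the same structure has C3-O2 measuring 2.04 Å. The forecast of 2.40 Å for C3-O2 is 0.36 Å longer than the calculated value. The forecast that C6-C9 would be the shorter of the two new bonds does not hold. For comparison, the ring ends up with C6-C9 measuring 1.56 Å at the product end of the path and C3-O2 measuring 1.42 Å.

A length needs a second measure beside it, and here bond orders are Wiberg bond orders in the IAO basis and charges are IAO charges, at B3LYP-D3(BJ)/def2-SVP. How far have the two new bonds come? The calculation assigns a bond order of 0.42 for C6-C9 at the transition state and a bond order of 0.34 for C3-O2. C6-C9 has made 44% of its change in bond order, and C3-O2 has made 36% of its change in bond order. Along the chain of partner A stand a bond order of 1.41 for C1-C4, a bond order of 1.41 for C6-C1 and a bond order of 1.48 for C4-C3. The carbonyl of partner B has a bond order of 1.47 for C9-O2. On average the two forming bonds stand at 40% of their change in bond order. The same structure has a synchronicity of 0.90 at the transition state. The blind forecast that the transition state would be central does not hold: this is an early transition state.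

And the charge? Partner A has given up 0.24 e of charge at the transition state, and partner B has taken up 0.24 e of charge at the transition state. The frontier orbitals are the next thing to read. The gap from the HOMO of partner A to the LUMO of partner B at B3LYP-D3(BJ)/def2-SVP, 4.2 eV, is smaller than the gap from the HOMO of partner B to the LUMO of partner A at B3LYP-D3(BJ)/def2-SVP, 7.1 eV.

That leaves the energy. What follows is electronic energy at ωB97M-V/def2-TZVP on geometries from B3LYP-D3(BJ)/def2-SVP in the gas phase, with each barrier counted from the separated molecules, wherever nothing else is named. This step's numbers are for its exo transition state. For the whole step there is a reaction energy that comes to -33.0 kcal/mol between the separate, relaxed molecules of the two sides, in electronic energy at ωB97M-V/def2-TZVP//B3LYP-D3(BJ)/def2-SVP in the gas phase. The climb can be taken apart into what each partner pays and what the contact between them returns. Here the 25.4 kcal/mol of electronic energy to distort partner A, the 14.5 kcal/mol of electronic energy to distort partner B and the electronic interaction energy of -27.5 kcal/mol between them add up to the barrier of 12.4 kcal/mol in electronic energy above the separated molecules at B3LYP-D3(BJ)/def2-SVP in the gas phase. The electronic distortion energy of partner B at B3LYP-D3(BJ)/def2-SVP in the gas phase, 14.5 kcal/mol, is smaller than that of partner A, 25.4 kcal/mol. Now for the climb itself, where the calculation gives a 20.7 kcal/mol barrier above the separated molecules, in electronic energy at ωB97M-V/def2-TZVP//B3LYP-D3(BJ)/def2-SVP in the gas phase. The blind forecast of 21.0 kcal/mol for the barrier in electronic energy above the separated molecules at ωB97M-V/def2-TZVP//B3LYP-D3(BJ)/def2-SVP in the gas phase lies 0.3 kcal/mol over the calculated value and counts as a hit.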